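`C[c:9]1[n:5][n:4][cH:3][n:2][n:7]1.C[C:10]#[CH:8]`

On seeing the structures, the forecaster thought that the four ring nitrogens would pull density off the ring carbons C3 and C9. The step as drawn is `C[c:9]1[n:5][n:4][cH:3][n:2][n:7]1.C[C:10]#[CH:8]>>C[C@@:9]12[N:5]=[N:4][C@@H:3]([N:2]=[N:7]1)[CH:8]=[C:10]2C`. The step drawn here, read from left to right, is a Diels-Alder reaction of an azine with an alkyne. Partner A is `C[c:9]1[n:5][n:4][cH:3][n:2][n:7]1`, which bears N2, C3, N4, N5, N7 and C9, and partner B is `[CH:8]#[C:10]C`, which bears C8 and C10. The C3-C8 and C9-C10 bonds form in the same step. C9 and C10 each carry a methyl group, while C3 and C8 each carry a hydrogen.

The forecaster reasoned that the methyl group on C9 would donate weakly and shield that carbon. The forecaster concluded that C3 would be the more electrophilic and more accessible end of partner A. On partner B, the methyl group on C10 was expected to push density toward C8 and to make C8 the more nucleophilic and more exposed end. The forecaster inferred that both effects would point the same way. C3-C8 should be the shorter forming bond at the transition state, and C9-C10 should trail it as the bond between the two methyl-bearing carbons. The forecaster reasoned that the step would release energy because it would form two strong sigma bonds and relieve a strongly electron-poor ring. The forecaster concluded that the transition state should be early. A plain alkyl alkyne was thought to be a sluggish partner. The forecaster assumed that bending partner B would add to the electronic cost. The free-energy barrier was thought to combine that cost with the entropic penalty of a bimolecular step.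

Now the calculation. The path has a single stage, and its saddle point has a single imaginary frequency of 491i cm-1. Two lengths come first at that saddle point. The optimised structure has C9-C10 at 2.37 Å at the transition state. The forecast of 2.45 Å for C9-C10 turned out 0.08 Å too long, which counts as a hit. For the other forming bond, the calculation has C3-C8 at 2.06 Å. The forecast of 2.15 Å for C3-C8 turned out 0.09 Å too long, which counts as a hit. Along the path the same bonds then reach C9-C10 at 1.50 Å at the product end of the path and C3-C8 at 1.48 Å.

The bond orders are of Wiberg's kind, in the IAO basis and the charges are IAO charges, at B3LYP-D3(BJ)/def2-SVP. In the product as drawn, N7-N2 and N5-N4 are double bonds, and C8-C10 has dropped from a triple to a double bond. The ring of partner A at the saddle point has an N7-N2 bond order of 1.59 at the transition state and an N5-N4 bond order of 1.59. For the two forming bonds, the bond order of C3-C8 at the transition state, 0.38, is larger than that of C9-C10, 0.25. C9-C10 stands at 25% of its change in bond order at the transition state, and C3-C8 stands at 36% of its change in bond order. On average the two forming bonds stand at 31% of their change in bond order, with a synchronicity of 0.81 at the transition state. The blind forecast that the transition state would be early holds: the saddle point is early.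

Orbitals and energies come next. Unless something else is named, barriers are counted from the separated molecules and given in free energy (harmonic, 1 M), in the gas phase, at ωB97M-V/def2-TZVP//B3LYP-D3(BJ)/def2-SVP. Across the two partners, the gap from the HOMO of partner A to the LUMO of partner B at B3LYP-D3(BJ)/def2-SVP, 7.8 eV, is larger than the gap from the HOMO of partner B to the LUMO of partner A at B3LYP-D3(BJ)/def2-SVP, 4.3 eV. Charge moves between them as well: partner B has given up 0.11 e of charge at the transition state, and partner A has taken up 0.11 e of charge at the transition state. Turning to the cost of reaching the saddle point, the 18.7 kcal/mol of electronic energy to distort partner A, the 12.1 kcal/mol of electronic energy to distort partner B and the electronic interaction energy of -15.5 kcal/mol between them add up to the barrier of 15.3 kcal/mol in electronic energy above the separated molecules at B3LYP-D3(BJ)/def2-SVP in the gas phase. The step as a whole carries a reaction energy that comes to -22.6 kcal/mol in free energy (harmonic, 1 M) between the separate, relaxed molecules of the two sides at ωB97M-V/def2-TZVP//B3LYP-D3(BJ)/def2-SVP in the gas phase. The last number is a barrier that comes to 32.4 kcal/mol in free energy (harmonic, 1 M) above the separated molecules at ωB97M-V/def2-TZVP//B3LYP-D3(BJ)/def2-SVP in the gas phase. The blind forecast of 27.0 kcal/mol for the barrier in free energy (harmonic, 1 M) above the separated molecules at ωB97M-V/def2-TZVP//B3LYP-D3(BJ)/def2-SVP in the gas phase turned out 5.4 kcal/mol too low.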